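The forecaster thought at once of a shift in which a six-atom chain turns itself round in a single event. I start from the same drawing. The reactant is `CCC[C:4](=[CH2:5])[CH2:2][O:6][C:7](OC)=[CH2:9]`. The product is `CCC[C:4]([CH2:5][CH2:9][C:7](OC)=[O:6])=[CH2:2]`.

I walk the chain. C5 is a methylene end, doubly bonded to C4. C4 carries the propyl group and is joined to C2. C2 hangs on O6. O6 sits on C7, which also carries the methoxy group. C7 is doubly bonded to C9, the other methylene end. That makes six atoms in a row, with the two ends free to meet.

Now the changes, read from the two drawings. C9-C5 forms. O6-C2 breaks. C7-O6 rises to a double bond, and the ester carbonyl appears. C2-C4 rises to a double bond, and C2 is the new methylene end. C9-C7 drops to a single bond. C4-C5 drops to a single bond. The reacting atoms close a ring of six atoms at the transition state, and its shape is a boat.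

What did the forecaster make of this? The forecaster reasoned that the methoxy group on C7 mattered above everything else. It thought that the oxygen lone pairs would let O6 take on carbonyl character while it let go of C2. It therefore expected a stretched breaking bond and a rather long forming bond. The forecaster argued that the same group should bring the barrier down from that of a plain allyl vinyl ether. The propyl group on C4 was thought to be a spectator. The forecaster assumed that the boat would cost something over a chair, through eclipsing along the forming bond. It reasoned that this cost should be stacked on top of the chair value it had in mind. The forecaster pictured bond making and bond breaking as roughly equally advanced, with the carbonyl and the methylene only partly there. The forecaster concluded that the transition state would be central.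

I commit to that picture as the starting bet and move on to the geometry.

I take the forming bond. The optimised saddle point has C9-C5 at 2.57 Å at the transition state. For scale, the finished bond shows C9-C5 at 1.54 Å at the product end of the path. On this distance, the blind forecast of 2.30 Å for C9-C5 at the transition state is 0.27 Å shorter than the calculated value.

Next the bond that goes. It starts with O6-C2 at 1.42 Å at the reactant end of the path. At the top I find O6-C2 at 1.88 Å at the transition state. The forecast of 2.05 Å for O6-C2 is 0.17 Å longer than the calculated value.

Now the energy. A convention comes with it: energies are given in electronic energy at B3LYP-D3(BJ)/def2-SVP in the gas phase, unless something else is named, and a barrier is counted from the reactant at its lowest located minimum. The climb comes out as a barrier in electronic energy above the reactant at its lowest located minimum at B3LYP-D3(BJ)/def2-SVP in the gas phase that comes to 23.3 kcal/mol. Set against that number, the blind forecast of 28.5 kcal/mol for the barrier in electronic energy above the reactant at its lowest located minimum at B3LYP-D3(BJ)/def2-SVP in the gas phase lies 5.2 kcal/mol over the calculated value. I also note the other side of the hill, where the calculation finds a reaction energy in electronic energy between the separate, relaxed molecules of the two sides at B3LYP-D3(BJ)/def2-SVP in the gas phase that comes to -36.8 kcal/mol.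

How far along is each bond at the top? Lengths alone do not tell me, so I turn to bond orders. One definition before I use them: bond orders are Wiberg bond orders in the IAO basis and charges are IAO charges. The two main players show a bond order of 0.23 for C9-C5 at the transition state and a bond order of 0.47 for O6-C2. The four bonds that only shift their order come next. On the oxygen side I read a bond order of 1.32 for C7-O6 and a bond order of 1.50 for C9-C7. On the allyl side I read a bond order of 1.30 for C2-C4 and a bond order of 1.59 for C4-C5.

I convert this to progress. C9-C5 has covered 23% of the way to its product bond order. O6-C2 has covered 50% of the way to its product bond order. The two bonds are less evenly advanced than the forecaster pictured, with breaking ahead of making. As for the sequence, along the path C9-C5 lags behind O6-C2. The computed measure of evenness is a synchronicity of 0.63 at the transition state. Still, along the path the bonds change in one stage.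

One figure remains for the place of the saddle point. On average the two forming and breaking bonds stand at 36% of their change in bond order at the transition state. Where on the path does that put it? The blind forecast that the transition state would be central does not hold: the transition state is early.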